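Which bonds have to be made and broken in `CC[CH:5]=[C:6]=O.CC(C)[C:7](C)=[C:3]=O>>CC[C@H:5]1[C:6](=O)[C@:7](C)(C(C)C)[C:3]1=O`? The step drawn here, read from left to right, is a [2+2] cycloaddition of two ketenes to a cyclobutane-1,3-dione. Two bonds form, C5-C3 and C6-C7. No bond breaks as drawn. C5-C6 drops to a single bond, and C7-C3 drops to a single bond as well.

Take the partners one at a time. In `CC[CH:5]=[C:6]=O` a chain of two double bonds runs from C5 through C6 to the oxygen. C5 carries an ethyl group and one hydrogen, and C6 has only C5 and that oxygen as neighbours. In `C[C:7](=[C:3]=O)C(C)C` the same kind of chain runs from C7 through C3 to its oxygen. C7 carries a methyl group and an isopropyl group and has no hydrogen, and C3 has only C7 and the oxygen as neighbours.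

The pairing is crosswise. Each new bond joins the carbon that bears the alkyl groups in one ketene to the carbon that bears the oxygen in the other: C5 is tied to C3, and C7 is tied to C6. Neither oxygen takes part in a new bond, and both carbon-oxygen double bonds stand on each side of the arrow.

The product `CC[C@H:5]1[C:6](=O)[C@:7](C)(C(C)C)[C:3]1=O` holds a new four-membered carbon ring. Its atoms run C5, C6, C7, C3 and back to C5, with a ketone at C6 and a ketone at C3. C5 now bears the ethyl group and its hydrogen beside its two ring bonds, C7 bears the methyl and isopropyl groups beside its own two, and both are drawn with a set configuration.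

On geometries from B3LYP-D3(BJ)/def2-SVP throughout: electronic energies in the gas phase, with barriers from the separated molecules. The barrier of this step: 24.7 kcal/mol at B3LYP/def2-SVP; 16.9 kcal/mol at B3LYP-D3(BJ)/def2-SVP; the move, -7.8 kcal/mol. That move has a median of -6.1 kcal/mol in its class (99 steps computed alike) and runs from -8.0 kcal/mol to -4.8 kcal/mol in eight of ten: this step lies inside that span. A next step of this class computed alike: its barrier at B3LYP/def2-SVP plus the class's median, give or take 1.9 kcal/mol, is what to expect at B3LYP-D3(BJ)/def2-SVP: it held in eight of ten or more of these steps. This step's own sum, 18.6 kcal/mol, misses its barrier at B3LYP-D3(BJ)/def2-SVP by 1.7 kcal/mol: within the allowance.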